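Problem: `[H]/[N:8]=[CH:9]\C.CC(C)[CH2:6][CH2:5][OH:3]>>CC(C)[CH2:6][O:3][CH2:5][CH:9](C)[NH2:8]`. How high is the barrier of this single step, and how long are the five forming and breaking bonds at the saddle point? The convention for the answer: what follows is electronic energy at ωB97M-V/def2-TZVP on geometries from B3LYP-D3(BJ)/def2-SVP in the gas phase wherever nothing else is named, with each barrier counted from the separated molecules.

Solution, starting from the drawings. For names, partner A is `CC(C)[CH2:6][CH2:5][OH:3]`, which bears H3, O3, C5 and C6, and partner B is `[H]/[N:8]=[CH:9]\C`, which bears N8 and C9. Comparing the two sides: the hydroxyl hydrogen H3 leaves O3 and ends on N8. C5 keeps its oxygen, gives up C6 and picks up C9. C6 is handed over to O3. So C9-C5, C6-O3 and N8-H3 form, while C5-C6 and O3-H3 break. The reacting atoms form a ring of six atoms at the saddle point. Open questions: do all five bonds change in one go, how far has each of them come at the top, and what does it cost?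

On the course of the path, along the path the bonds change in one stage. Before any word on progress, a note on scheme: the bond orders are of Wiberg's kind, in the IAO basis and the charges are IAO charges, at B3LYP-D3(BJ)/def2-SVP. How far is the hydrogen transfer? The computed bond orders say that O3-H3 stands at 82% of its change in bond order at the transition state, and N8-H3 stands at 81% of its change in bond order. What about the carbon skeleton? Here C9-C5 stands at 64% of its change in bond order, and C5-C6 stands at 56% of its change in bond order. That leaves the new ether link, where C6-O3 stands at 19% of its change in bond order. As for its place in the sequence, along the path C5-C6 changes before C6-O3. Where on the path does the saddle point lie overall? The answer: this is a late transition state.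

Now the geometry. The optimised saddle point has lengths of 1.81 Å for C9-C5 and 2.13 Å for C6-O3 and 1.07 Å for N8-H3 and 1.96 Å for C5-C6 and 1.64 Å for O3-H3 at the transition state.

What does bending each molecule into that shape cost? In the calculation the electronic distortion energy of partner A at B3LYP-D3(BJ)/def2-SVP in the gas phase, 139.3 kcal/mol, is larger than that of partner B, 25.3 kcal/mol. Against this stands an electronic interaction energy of -76.0 kcal/mol between the two distorted partners at the transition state at B3LYP-D3(BJ)/def2-SVP in the gas phase.

Finally the height asked for. The calculation gives a barrier of 96.5 kcal/mol in electronic energy above the separated molecules at ωB97M-V/def2-TZVP//B3LYP-D3(BJ)/def2-SVP in the gas phase.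

The answer: a barrier of 96.5 kcal/mol in electronic energy above the separated molecules at ωB97M-V/def2-TZVP//B3LYP-D3(BJ)/def2-SVP in the gas phase; C9-C5 at 1.81 Å and C6-O3 at 2.13 Å and N8-H3 at 1.07 Å and C5-C6 at 1.96 Å and O3-H3 at 1.64 Å at the transition state.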